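What do the two molecules in this step turn into, and which atoms join up?

Begin with the groups as drawn in `C/[N+:5]([CH2-:9])=[CH:8]/C#N.C/[CH:1]=[CH:2]/C=O>>C[N:5]1[CH2:9][C@@H:2](C=O)[C@H:1](C)[C@@H:8]1C#N`: a cyano group sits on C8, a methyl group on N5, a methyl group on C1 and a formyl group on C2. The step drawn here, read from left to right, is a 1,3-dipolar cycloaddition of an azomethine ylide to an alkene. The azomethine ylide is `[CH2-:9]/[N+:5](C)=[CH:8]\C#N`: N5 carries the formal positive charge, and the methylene end C9 carries the formal negative charge. C8, the other end of the dipole, bears one hydrogen beside its cyano group. The alkene is `C/[CH:1]=[CH:2]/C=O`, an open chain of four carbons in which C1 and C2 share the double bond, each with one hydrogen, and the methyl group and the formyl group are drawn trans across it. The product is `C[C@H:1]1[C@H:2](C=O)[CH2:9][N:5](C)[C@H:8]1C#N`, one neutral molecule with a saturated five-membered ring of N5, C9, C2, C1 and C8. Two bonds form, C8-C1 and C9-C2, and both are new on the product side. No bond breaks. C1-C2 drops to a single bond. The formal charges on N5 and C9 are gone, and N5 now has three single bonds. C8, C1 and C2 are stereocentres of the product, each with one hydrogen.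

Reaction energies are differences between the separate, relaxed molecules of the two sides; the geometries come from B3LYP-D3(BJ)/def2-SVP and stay the same at both levels; the comparison is of electronic energies in the gas phase. This step's reaction energy is -52.1 kcal/mol at B3LYP-D3(BJ)/def2-SVP and -45.5 kcal/mol at B3LYP-D3(BJ)/def2-TZVP; the shift is +6.6 kcal/mol. Among the 449 steps counted for this class, the median shift is +6.7 kcal/mol and eight of ten fall between +5.9 kcal/mol and +8.0 kcal/mol; among those counted, this step lies inside that span. Given a further step of the class, the class's rule gives that step's reaction energy at B3LYP-D3(BJ)/def2-TZVP as the one at B3LYP-D3(BJ)/def2-SVP plus 6.7 kcal/mol, usually to within 1.3 kcal/mol, as far as that span reaches from the median; such a margin covers the move from one level to the other and says nothing of the error left at the second. On this step: -52.1 kcal/mol plus 6.7 kcal/mol gives -45.4 kcal/mol; at B3LYP-D3(BJ)/def2-TZVP the calculation gives -45.5 kcal/mol; the difference, 0.1 kcal/mol, is inside the margin.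

How often such an estimate holds was counted on some computed cases of the class; for further cases it may hold less often.

With the geometries unchanged, a better level, ωB97M-V/def2-TZVP, gives this step a reaction energy of -60.0 kcal/mol.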